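`C/C=C(OC)/[CH:9]=[CH:8]\[CH:6]=[CH:2]/[CH3:5]`

The bond to be made is H5-C9 and the bond to be broken is H5-C5, and you can read both off the reaction as drawn: `C/C=C(OC)/[CH:9]=[CH:8]\[CH:6]=[CH:2]/[CH3:5]>>C/C=C(\OC)[CH2:9]/[CH:8]=[CH:6]\[CH:2]=[CH2:5]`. As drawn, from left to right, this step is a [1,5]-sigmatropic hydrogen shift.

What is the reactant? Take the named atoms in order: C5, C2, C6, C8 and C9 are five carbons in a row. C5 is a methyl carbon, and H5 is one of its three hydrogens. C2 and C6 share a double bond, C8 and C9 share a second one, and a single bond joins C6 to C8. Each of C2, C6, C8 and C9 bears one hydrogen. Beyond C9 the chain runs on to an unlabelled carbon that carries a methoxy group. That carbon has a double bond of its own, to a carbon with a methyl group on it. You are looking at three conjugated double bonds with a methyl group at each end of the chain, and the oxygen of the methoxy group is attached right beside C9.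

Which bonds change? H5-C5 breaks and H5-C9 forms in the same step. Along the chain, C5-C2 rises to a double bond, C2-C6 drops to a single bond, C6-C8 rises to a double bond, and C8-C9 drops to a single bond. And the rest of the molecule? The methoxy group, the double bond at the carbon that carries it and the methyl group at that end of the chain are drawn the same on both sides.

What is new in the product? C5 is now a terminal methylene carbon, doubly bonded to C2. C9 is now a methylene carbon too: it bears the former H5 and a second hydrogen, with single bonds to C8 and to the carbon that carries the methoxy group. The double bonds C5-C2 and C6-C8 are conjugated with each other, and C9 separates them from the double bond at the methoxy-bearing carbon.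

B3LYP-D3(BJ)/def2-SVP for energies, geometries and harmonic frequencies alike, an ideal gas at 298.15 K and 1 atm; in this class one molecule passes through the saddle point, and barriers count from the reactant at its lowest located minimum. A Gibbs free energy of activation adds to the electronic barrier the changes in zero-point energy, thermal enthalpy and, times minus the temperature, entropy. 40.3 kcal/mol in electronic energy, 38.5 kcal/mol in free energy: a correction of -1.8 kcal/mol. 610 reactions counted for the class: a median correction of -1.9 kcal/mol, four in five between -2.9 kcal/mol and -1.1 kcal/mol; here it lies inside that range. Among these reactions a correction of -1.9 kcal/mol brought the electronic barrier to the one in free energy, within a margin of 1.0 kcal/mol, in at least four cases in five. Here: 40.3 kcal/mol less 1.9 kcal/mol leaves 38.4 kcal/mol, against 38.5 kcal/mol computed: 0.1 kcal/mol apart, inside the margin.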